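Let's begin with what both reactions share. Each starts from a four-membered ring holding a carbonyl group, one ring double bond and a trimethylsilyl group on the saturated ring carbon, and each ends with that ring open. On the board, the oxazol-2-yl member is `C[Si](C)(C)[C@@H:6]1[C:2](=O)[CH:8]=[C:3]1c1ncco1>>C[Si](C)(C)/[CH:6]=[C:3](/c1ncco1)[CH:8]=[C:2]=O` and the methoxymethyl member is `COC[C:3]1=[CH:8][C:2](=O)[C@H:6]1[Si](C)(C)C>>COC/[C:3]([CH:8]=[C:2]=O)=[CH:6]/[Si](C)(C)C`. In both, C2-C6 breaks, C2-C8 rises to a double bond, C3-C6 rises to a double bond and C8-C3 drops to a single bond. C2 finishes in a ketene unit, doubly bonded to C8 and to oxygen.

Now the one change. It sits on C3, an atom whose two ring bonds both change order, and C3 is directly attached to C6, one end of the breaking bond. The oxazol-2-yl group is a five-membered ring, attached through the carbon between its nitrogen and oxygen. The methoxymethyl group is an open chain, a methylene carrying a methoxy group.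

That leaves us with three questions. How high is the barrier for each member? How long is the breaking bond at each saddle point? Where does each step end?

We begin with the energies, and what follows is electronic energy at ωB97M-V/def2-TZVP on geometries from B3LYP-D3(BJ)/def2-SVP in the gas phase wherever nothing else is named, with each barrier counted from the reactant at its lowest located minimum. Turning to the barrier, from the methoxymethyl member to the oxazol-2-yl member the barrier in electronic energy above the reactant at its lowest located minimum at ωB97M-V/def2-TZVP//B3LYP-D3(BJ)/def2-SVP in the gas phase goes up by 1.8 kcal/mol, from 23.2 kcal/mol to 25.0 kcal/mol.

Next we open each ring as far as its saddle point and look at the one bond that breaks as drawn. C2-C6 at the transition state of the methoxymethyl member, 2.14 Å, and that bond at the transition state of the oxazol-2-yl member, 2.15 Å, are about the same.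

Where along the path does each saddle point stand? By bond order is meant the Wiberg bond order in the IAO basis, at B3LYP-D3(BJ)/def2-SVP. For the position on the path, the transition state is central in both members.

Now we set the open products against their rings. The reaction energy in electronic energy between the separate, relaxed molecules of the two sides at ωB97M-V/def2-TZVP//B3LYP-D3(BJ)/def2-SVP in the gas phase for the methoxymethyl member, -2.5 kcal/mol, is lower than that for the oxazol-2-yl member, 0.8 kcal/mol.

Finally, we read the barriers straight from the calculation that supplied the geometries. The barrier in electronic energy above the reactant at its lowest located minimum at B3LYP-D3(BJ)/def2-SVP in the gas phase for the methoxymethyl member, 21.7 kcal/mol, is lower than that for the oxazol-2-yl member, 23.2 kcal/mol.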